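`C[Si:3](C)(C)[C:7](c1ccc(C(F)(F)F)cc1)=[O:5]`

Si3-O5 has to be made and Si3-C7 has to be broken in `C[Si:3](C)(C)[C:7](c1ccc(C(F)(F)F)cc1)=[O:5]>>C[Si:3](C)(C)[O:5][C:7]c1ccc(C(F)(F)F)cc1`.

As drawn, from left to right, this step is a 1,2-shift of silicon from carbon to oxygen in an acylsilane.

What does the reactant hold at its reacting atoms? Its carbonyl carbon, C7, has three partners: O5 through a double bond, Si3 through a single bond, and a benzene ring through a single bond. In this molecule Si3 and O5 are both attached to C7 and share no bond with each other.

What sits on silicon and on the ring? Si3 bears three methyl groups, and C7 supplies its fourth bond in the reactant. The benzene ring has one further substituent, a trifluoromethyl group, para to C7.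

What happens at oxygen? O5 has one partner in the reactant, C7, and two in the product, C7 and Si3. C7-O5 drops to a single bond, and O5 now stands between silicon and carbon as the oxygen of a silyl ether.

What is left at C7? The product shows C7 with two bonds, one to O5 and one to the benzene ring, with no hydrogen on it and no formal charge. As drawn, the product is a neutral siloxycarbene, and C7 is its carbene carbon.

The structures are the gas-phase ones throughout, and a solvent model is laid on them in single-point calculations; every barrier here is an electronic energy at B3LYP-D3(BJ)/def2-SVP; as its zero a barrier has the reactant at its lowest located minimum.

For this step the calculation gives a barrier of 35.8 kcal/mol in the gas phase and of 36.8 kcal/mol in a conductor-like polarizable continuum model of toluene; the shift with the change of medium is +1.0 kcal/mol.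

Among the steps counted for the class, 105 in all, the shift of the barrier has +0.5 kcal/mol as its median and +0.1 kcal/mol to +0.9 kcal/mol as the span of eight in ten; this step belongs to those counted and lies above that span.

Should a further step of the class come up, add 0.5 kcal/mol to the value in the gas phase, and the result estimates that step's barrier in the conductor-like model of toluene; that estimate has a margin of 0.4 kcal/mol, the span's greatest distance from the median; the margin tells how well the one medium's barrier can stand in for the other's, nothing on the continuum model's accuracy; more than half of the median shift is margin here (0.4 kcal/mol of 0.5 kcal/mol): the direction carries to a further step, the size much less so.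

Carried out on this step, the rule gives 35.8 kcal/mol plus 0.5 kcal/mol, that is 36.3 kcal/mol, and the calculation in the conductor-like model of toluene has 36.8 kcal/mol, and that leaves 0.5 kcal/mol, outside the margin; with nothing added the gap would be 1.0 kcal/mol.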